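The forecaster could see the structures and the bonds that change, and it could see none of the energies, lengths or bond orders of the calculation. What it had in front of it was this step: `CC/[CH:6]=[CH:4]/[CH:5]=[CH:9]/CCC[CH:1]=[CH2:7]>>CC[C@@H:6]1[CH2:7][C@@H:1]2CCC[C@@H:9]2[CH:5]=[CH:4]1`. The step drawn here, read from left to right, is an intramolecular Diels-Alder reaction.

What can be read off the drawing? The open chain has double bonds between C6 and C4 and between C5 and C9, and those two double bonds are joined through C4 and C5. An ethyl group is attached to C6. Three methylene groups link C9 to C1, and C1 is doubly bonded to the terminal carbon C7. Two bonds form, C9-C1 and C6-C7. C5-C4 rises to a double bond, while C9-C5, C4-C6 and C1-C7 each drop to a single bond. The product has a five-membered ring fused to a six-membered ring.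

From this much, what was there to reason with? The forecaster reasoned that neither the plain terminal alkene nor the alkyl-bearing diene was activated, so the barrier should be that of an ordinary thermal reaction. The forecaster judged that the linking chain should help somewhat and that bending so short a chain should cost a little. From that the forecaster expected one firm figure for the barrier. The forecaster thought the chain would hold C1 close to C9, and it expected a short distance for C9-C1. It reasoned that the ethyl group on C6 would push C7 away, so that C6-C7 should stay long. Both bonds should still be long with the diene bonds only partly shifted, and the forecaster concluded that the transition state would be central.

How high is the climb? Before any height means anything, its ground must be fixed: unless something else is named, an energy here is an electronic energy at ωB97M-V/def2-TZVP on geometries from B3LYP-D3(BJ)/def2-SVP in the gas phase and a barrier is counted from the reactant at its lowest located minimum. The calculation gives a barrier of 27.6 kcal/mol above the reactant at its lowest located minimum, in electronic energy at ωB97M-V/def2-TZVP//B3LYP-D3(BJ)/def2-SVP in the gas phase. The blind forecast of 26.0 kcal/mol for the barrier in electronic energy above the reactant at its lowest located minimum at ωB97M-V/def2-TZVP//B3LYP-D3(BJ)/def2-SVP in the gas phase lies 1.6 kcal/mol under the calculated value and counts as a hit. Past the saddle point lies a reaction energy of -36.3 kcal/mol between the reactant and the product, each at its lowest located minimum, in electronic energy at ωB97M-V/def2-TZVP//B3LYP-D3(BJ)/def2-SVP in the gas phase.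

What do the two new bonds measure at the top of that climb? The optimised structure has C9-C1 measuring 2.30 Å at the transition state. The forecast of 2.15 Å for C9-C1 is 0.15 Å shorter than the calculated value and counts as a hit. On the ethyl-bearing side stands C6-C7 measuring 2.19 Å. The forecast of 2.35 Å for C6-C7 is 0.16 Å longer than the calculated value. The guess that C9-C1 would be the shorter of the two forming bonds does not hold. A distance needs a yardstick, and the path supplies one in C9-C1 measuring 1.55 Å at the product end of the path and C6-C7 measuring 1.53 Å.

Distances alone leave a question open: how much bonding exists at them? The charges are IAO charges and the bond orders are of Wiberg's kind, in the IAO basis, at B3LYP-D3(BJ)/def2-SVP. The computed structure carries C9-C1 with a bond order of 0.33 at the transition state and C6-C7 with a bond order of 0.40. The bonds of the open chain stand at C5-C4 with a bond order of 1.40, C9-C5 with a bond order of 1.48 and C4-C6 with a bond order of 1.44, and the alkene has C1-C7 with a bond order of 1.52.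

Does charge collect at the ends of the new bond to C7? The reactant end has a charge of -0.12 e on C6 at the reactant end of the path, and the saddle point has a charge of -0.09 e on C6 at the transition state. For the partner atom the pair is a charge of -0.29 e on C7 at the reactant end of the path and a charge of -0.27 e on C7 at the transition state.

One thing remains to be asked: where on the path does this structure stand? C9-C1 has covered 34% of the way to its product bond order, and C6-C7 has covered 40% of the way to its product bond order. On average the two forming bonds stand at 37% of their change in bond order. The path runs in one stage. The blind forecast that the transition state would be central does not hold: this is an early transition state.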